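In `C[S@@:7](=[O:6])[C:1](C)(CC#N)[CH3:8]>>C[S:7][OH:6].C[C:1](CC#N)=[CH2:8]`, the bond H8-O6 has to be made, and the bonds H8-C8 and C1-S7 have to be broken. The step drawn here, read from left to right, is a sulfoxide syn elimination. The reactant `C[S@@:7](=[O:6])[C:1](C)([CH3:8])CC#N` is a sulfoxide in which S7, a stereocentre as drawn, carries O6 by a double bond, a methyl group and C1. C1 is a quaternary carbon: beyond S7 it bears one methyl group, a cyanomethyl arm and a second methyl group, C8, and H8 is the hydrogen of C8 that O6 takes up. Two molecules result. The sulfenic acid `C[S:7][OH:6]` has the former H8 on O6, and S7 bears its methyl group and O6, with S7-O6 dropping to a single bond. In the alkene `[CH2:8]=[C:1](C)CC#N`, C8-C1 rises to a double bond, with C8 a methylene end. Both barriers start from the reactant at its lowest located minimum; B3LYP-D3(BJ)/def2-SVP, gas phase, is the level of geometries, harmonic frequencies and energies alike; in this class one molecule passes through the saddle point. The energy that vibrations keep at absolute zero, the zero-point energy, differs between starting point and saddle point: that difference is added to the electronic barrier. For this step the calculation gives 22.3 kcal/mol in electronic energy and 18.5 kcal/mol with zero-point energy: its correction is -3.8 kcal/mol. In the 127 steps counted for this class the median correction is -3.9 kcal/mol, four in five from -4.3 kcal/mol to -3.6 kcal/mol; this step's correction lies inside that range. With only the electronic barrier of a further step in hand: take off 3.9 kcal/mol, keep 0.4 kcal/mol as margin; at least four of five counted steps lay inside. What the median correction gives here, 18.4 kcal/mol, misses the computed 18.5 kcal/mol by 0.1 kcal/mol: inside the margin. B3LYP-D3(BJ)/def2-SVP puts this step's electronic barrier too low: on the same geometries ωB97M-V/def2-TZVP gives 34.7 kcal/mol.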